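Which bonds have to be made here, and which broken? Read the reaction as drawn: `C[C:6]#[N+:4][CH2-:5].CC(=O)[C:7]#[CH:1]>>CC(=O)[C:7]1=[CH:1][CH2:5][N:4]=[C:6]1C`. As drawn, from left to right, this step is a 1,3-dipolar cycloaddition of a nitrile ylide to an alkyne.

Two bonds have to be made: C6-C7 forms, and C5-C1 forms. As drawn, nothing has to break outright. What alters besides is the drawn multiplicity of the alkyne: C7-C1 is triple in the starting material and double in the product.

Now take the partners one at a time. The nitrile ylide `[CH2-:5][N+:4]#[C:6]C` is a chain of four heavy atoms, and its two reacting ends are C6 and C5, with N4 between them. What sits on C5? Two hydrogens and the formal negative charge: this is a methylene end. N4 carries the formal positive charge and is bonded to C6 and C5 alone. C6 bears a methyl group, and a triple bond joins it to N4 as drawn.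

And the alkyne `[CH:1]#[C:7]C(C)=O`? Its reacting atoms are C7 and C1. C1 is the terminal carbon and bears one hydrogen. C7 bears an acetyl group, whose carbonyl carbon is attached directly to C7 and carries the oxygen and a methyl group. The two ends of the triple bond therefore differ as drawn: hydrogen on one, acetyl on the other.

Which end meets which? The labels pair C6, the carbon with the methyl group, with C7, the carbon with the acetyl group. They pair the methylene carbon C5 with C1, the carbon with the hydrogen.

Now walk round the product `CC(=O)[C:7]1=[CH:1][CH2:5][N:4]=[C:6]1C`: C7, C1, C5, N4, C6, and back to C7. That is a ring of five atoms. C7 keeps its acetyl group, C1 its hydrogen, C5 its two hydrogens and C6 its methyl group. C5 stands in the ring as a methylene group between C1 and N4. The ring holds two double bonds: C7-C1, and a second that joins the nitrogen to the carbon bearing the methyl group. The acetyl and methyl groups stand on neighbouring ring atoms, C7 and C6. Every atom of the product is drawn neutral.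

Counted from the complex of the two partners, the energies are electronic, at B3LYP-D3(BJ)/def2-SVP in the gas phase; how far a bond has come is measured by the share made of its change in Wiberg bond order from end to end of the path. This step's barrier is 4.1 kcal/mol and its reaction energy -91.4 kcal/mol. At the saddle point C6-C7 measures 2.60 Å (bond order 0.11) and C5-C1 measures 2.42 Å (bond order 0.23). On the mean the two forming bonds have come 16% of their way at the saddle point; the 46 steps of its class computed alike show a median of 16%, eight of ten between 14% and 20%: this step lies inside that span. Of these steps the half with a reaction energy of -91.5 kcal/mol or under has its saddle points at a median of 16%, the other half at 17%: in this class the two halves do not part clearly; this step is of the less downhill half. Beside two other classes computed alike, from the most downhill on, each with its median reaction energy and the median of how far the bonds have come at its saddle points: this step's own class, 46 steps: -91.5 kcal/mol, 16%; 53 steps of the kind a [2+2] cycloaddition of a ketene with an alkene to a cyclobutanone: -28.4 kcal/mol, 41%; 34 steps of the kind a Nazarov cyclisation: -2.8 kcal/mol, 45%.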